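`C[C:5](/[C:9](O)=[CH:2]\N)=[C:7](/C)N`

The bonds that have to change are C9-C7, C5-C2, C9-C2 and C5-C7, on this reaction: `C[C:5](/[C:9](O)=[CH:2]\N)=[C:7](/C)N>>C[C:5]12[C:9](O)([CH:2]1N)[C:7]2(C)N`. Two carbon-carbon bonds form and two carbon-carbon double bonds become single bonds: this pattern the step shares with the other members of its class, steps that start from one molecule, all from a public data set, all recomputed alike. Of a structure only the changing bonds, and which of them have an atom in common, decide on membership; 9 non-hydrogen atoms is the largest member's size.

The starting material is one open chain of four carbons, running C7, C5, C9, C2, a diene whose double bonds C5-C7 and C9-C2 are joined through a single bond between C5 and C9. All four carbons carry substituents. C7 has a methyl group and an amino group, C5 has a methyl group, C9 has a hydroxyl group, and C2 has an amino group and a hydrogen. Nothing else is needed on the bench drawing: one molecule goes in and one comes out. C9-C7 forms, tying the end carbon C7 to the inner carbon C9. C5-C2 forms, tying the other end carbon C2 to the inner carbon C5. C5-C7 drops to a single bond, and C9-C2 drops to a single bond. The product has two three-membered rings, C5, C9, C7 and C5, C9, C2, sharing the bond between C5 and C9. C5 now bears its methyl group and three ring carbons, C9 its hydroxyl group and three ring carbons, and C7 and C2 each two ring carbons beside their substituents.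

Electronic energies in the gas phase, barriers from the minimum at the reactant end of the path; both levels on geometries from B3LYP-D3(BJ)/def2-SVP. From M06-2X/def2-TZVP to ωB97M-V/def2-TZVP this step's barrier goes from 68.7 kcal/mol to 66.1 kcal/mol: by -2.6 kcal/mol. Among the 53 steps of its class computed alike the median move is -0.8 kcal/mol; between -2.1 kcal/mol and +1.3 kcal/mol lie eight of ten: this step lies under the lower end of that span. The class's median move, -0.8 kcal/mol, is smaller than the allowance, so it is the allowance that counts; for a next step of this class computed alike, add the class's median to its barrier at M06-2X/def2-TZVP and allow 2.1 kcal/mol either way for the barrier at ωB97M-V/def2-TZVP: of the steps counted, eight of ten or more bear that out. On this step itself the barrier at M06-2X/def2-TZVP lies 2.6 kcal/mol from the one at ωB97M-V/def2-TZVP; the median added brings it to 67.9 kcal/mol, 1.8 kcal/mol away: within the allowance; the allowance is the longer of the span's two sides from the median, so a step beyond the end nearer the median can still lie within the allowance. This step is itself among the 53 steps counted.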